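`C[C@H]1N(C(=S)Nc2ccc(C(F)(F)F)cc2)C[CH2:1][N:2]([C:3]([CH2:4][CH:7]2CCCCC2)=[O:5])[CH2:6]1`

The part that moves is C3-N2, the bond from the carbonyl carbon to a ring nitrogen of a piperazine. Here is the molecule: `C[C@H]1N(C(=S)Nc2ccc(C(F)(F)F)cc2)C[CH2:1][N:2]([C:3]([CH2:4][CH:7]2CCCCC2)=[O:5])[CH2:6]1`

No bond forms or breaks: this is a turn around the carbon-nitrogen bond of a tertiary amide. Besides C3, N2 carries the ring methylenes C1 and C6, while C3 carries O5 and the methylene C4, which leads to the cyclohexyl ring at C7. The methyl-bearing ring carbon comes right after C6, and the other ring nitrogen holds the thiourea with its trifluoromethylphenyl group. Both geometries and energies were produced by a neural network potential named OrbMol v2.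

The forecaster reasoned that turning this bond away from the carbonyl plane would cut the donation from the nitrogen lone pair into the carbonyl, and that this loss would make up nearly the whole barrier. C1 and C6 were both ring methylenes, so the two end states looked almost equal, with only a slight bias from the methyl-bearing carbon one atom beyond C6, and the thiourea nitrogen seemed too remote to matter electronically. The forecaster took C4 and its cyclohexyl group as flexible, able to swing away without blocking the turn, and judged that relief of crowding between C4 and the ring carbons would trim the barrier a little against a simple acetyl amide. In the gas phase nothing around the molecule would favour the polar planar amide, which pulled the estimate down again. At the saddle point the forecaster pictured N2 going pyramidal, with its lone pair lying roughly away from the carbonyl oxygen. The C3-N2 bond was then to stretch toward a single-bond value while C3-O5 tightened a little.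

Counting starts at the first minimum, with gas-phase electronic energy, where nothing else is named. The path takes a climb of 16.5 kcal/mol in electronic energy to the saddle point, and the calculation gives 16.1 kcal/mol as the free energy of activation at 298 K (low modes treated after Grimme). The path began from one starting conformer. The end lies at -0.4 kcal/mol in electronic energy against the start, which counts as level. In free energy at 298 K the end lies at -0.7 kcal/mol against the start.

Follow the oxygen to keep the turn straight in your head. At the start C6 stands on the side of O5, and at the end C1 does. At the transition state both groups on N2 lean toward O5, one on each face of the carbonyl plane. At the start the dihedral angle O5-C3-N2-C6 is about 5°, at the saddle point 61°, at the end about 180°. The torsion O5-C3-N2-C1 reads -64° in the transition structure, against about -175° at the start and about 0° at the end.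

On to the distances. At the start C3-N2 is 1.37 Å, at the saddle point 1.45 Å, at the end 1.36 Å. C3-O5 is 1.20 Å at the saddle, against 1.22 Å at the start and 1.22 Å at the end. At the start C3-C4 is 1.52 Å, at the saddle point 1.50 Å, at the end 1.52 Å. Keep an eye on the geometry through the turn as well. The angle sum at N2 moves from 360° through about 335° at the saddle point to 360°. Just one of the two ways over the top was calculated.

The far end of the chain deserves a look too. The torsion angle N2-C3-C4-C7 passes from about -115° at the start to -175° at the saddle and to about 180° at the end. A turn about C3-C4 comes with the motion. The potential stands in for ωB97M-V with def2-TZVPD.

Time to score the forecast against the calculation. The forecast of 16.5 kcal/mol for the barrier in electronic energy met the computed value. For the axis at the saddle point the guess, 1.45 Å, equals what was computed.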